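The ring of atoms in which the bonds change has five members at the transition state of this reaction: `[CH:3]#[N+:2][O-:6].CO[C:4]1=[CH:5]CCCC1>>CO[C@@:4]12CCCC[C@@H:5]1[O:6][N:2]=[CH:3]2`. Three of these atoms come from the nitrile oxide `[CH:3]#[N+:2][O-:6]`, a chain of carbon, nitrogen and oxygen. C3 carries the only hydrogen of that molecule and a triple bond to N2, N2 bears a formal positive charge, and O6 at the far end bears a formal negative charge. The other two atoms come from the enol ether `CO[C:4]1=[CH:5]CCCC1`, and they are the carbons of its ring double bond. C4 carries the methoxy group, while C5 carries a hydrogen. The remaining four ring carbons of the enol ether are methylene groups, and their bonds stay as drawn on both sides of the arrow. The two ends of the chain each find one carbon of the double bond: the carbon end C3 goes to the methoxy-bearing C4, and the oxygen end O6 goes to C5. C3-C4 forms and O6-C5 forms in the same step. C3-N2 drops to a double bond, and C4-C5 drops to a single bond. N2-O6 is drawn as a single bond on both sides, and in the product N2 and O6 bear no formal charge. The product `CO[C@:4]12[CH:3]=[N:2][O:6][C@H:5]1CCCC2` is bicyclic: the six-membered carbocycle remains, and a second ring shares C4-C5 with it. In that product C4 is bonded to the methoxy oxygen, C3, C5 and a methylene carbon, and C5 to O6, C4, a hydrogen and a methylene carbon, so both are drawn as stereocentres. No structure was relaxed in a solvent: each number there rests on single points at the gas-phase geometries and is set against the gas phase; energies are electronic, at B3LYP-D3(BJ)/def2-SVP, the barrier counted from the complex of the two partners; 0.5 kcal/mol or less counts as about the same. The calculation finds a barrier of 21.9 kcal/mol in the gas phase. In acetonitrile the conductor-like model lowers the barrier by 0.4 kcal/mol and SMD lowers it by 0.5 kcal/mol: both count as about the same as in the gas phase. In toluene the conductor-like model lowers the barrier by 0.2 kcal/mol and SMD leaves it unchanged to the tenth of a kcal/mol: both count as about the same as in the gas phase. Acetonitrile and toluene leave the barrier about where the other does, 0.2 kcal/mol apart, both in the conductor-like model. Charges are IAO charges. The labelled atoms are C3, N2 and O6 of the nitrile oxide chain and C4 and C5 of the ring double bond; C3-C4 and O6-C5 form, C3-N2 drops to a double bond, and C4-C5 drops to a single bond. The labelled atoms bear 0.29 e less charge, whatever its sign, at the transition state than at the reactant end of the path. Of every 100 steps computed alike whose labelled atoms bear over 0.10 e less charge, signs aside, at the transition state, acetonitrile in the conductor-like model lowers the barrier in 31, leaves it about the same in 35 and raises it in 34: this step is one of the 35 with about the same barrier; in SMD acetonitrile leaves this step's barrier about the same.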